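The bonds to be made in `CC[C:6]#[N+:9][O-:4].O=C1C=C(Br)C(=O)[CH:5]=[CH:7]1>>CC[C:6]1=[N:9][O:4][C@H:7]2C(=O)C=C(Br)C(=O)[C@@H:5]12` are C6-C5 and O4-C7. Both are new: in the drawing of the reactants, C6 and C5 belong to different molecules, and so do O4 and C7. The first reactant is a chain of three atoms, C6, N9 and O4, with an ethyl group on C6, a triple bond from C6 to N9 and a single bond from N9 to O4. The second reactant is a six-membered ring of carbon atoms with two carbonyl groups, separated on each side by two ring carbons. That ring holds two carbon-carbon double bonds. One of them carries the bromine; the other is C5-C7, whose two carbons each bear one hydrogen. The carbonyl carbon bonded to C5 is also bonded to the bromine-bearing carbon, and the carbonyl carbon bonded to C7 is also bonded to the remaining ring carbon with a hydrogen. No bond has to break outright: every pair of atoms bonded in the reactants stays bonded in the product. C6-N9 drops to a double bond, and C5-C7 drops to a single bond. N9 and O4 are drawn singly bonded on both sides. The product as drawn has a new five-membered ring of C6, N9, O4, C7 and C5, which shares C5-C7 with the six-membered ring. The six-membered ring keeps both carbonyl groups and the double bond that carries the bromine, and C5 and C7 each keep their hydrogen. All of this belongs to one step, and at its saddle point the reacting atoms form a ring of five atoms.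

No structure was relaxed in a solvent: each number there rests on single points at the gas-phase geometries and is set against the gas phase; energies are electronic, at B3LYP-D3(BJ)/def2-SVP, the barrier counted from the complex of the two partners; 0.5 kcal/mol or less counts as about the same. For this step the calculation finds a barrier of 13.6 kcal/mol in the gas phase. The conductor-like model leaves the barrier unchanged to the tenth of a kcal/mol in acetonitrile and leaves it unchanged to the tenth of a kcal/mol in toluene: both count as about the same as in the gas phase. SMD raises the barrier by 0.1 kcal/mol in acetonitrile and raises it by 0.6 kcal/mol in toluene: the first counts as about the same as in the gas phase. The two continuum models part most for toluene: SMD gives a barrier 0.6 kcal/mol higher than the conductor-like model. By charge is meant the IAO charge. The labelled atoms are, as drawn, the ethyl-bearing carbon C6 with its neighbour N9, the oxygen O4, and the two ring carbons C5 and C7; at them C6-C5 and O4-C7 form, C6-N9 drops to a double bond and C5-C7 drops to a single bond. Signs aside, the labelled atoms bear about as much charge at the transition state as at the reactant end of the path. Take 100 steps computed alike whose labelled atoms bear about as much charge, signs aside, at the transition state: acetonitrile in the conductor-like model lowers the barrier in 47 of them, leaves it about the same in 35 and raises it in 18; this step is among the 35 with about the same barrier; in SMD acetonitrile leaves this step's barrier about the same.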